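`C[C:8]#[N+:3][N-:10][C:1](C1CCC1)=[C:9](C)[CH3:6]`

Notes on this step, for later use. Reading the left side of the drawing: C8 carries a methyl group and is joined by a triple bond to N3, which bears the formal plus charge. N3 is joined to N10, which bears the formal minus charge. N10 sits on C1. C1 carries a cyclobutyl ring, four carbons, and a double bond to C9. C9 carries two methyl groups, and one of them, C6, holds H6.

The step as drawn: `C[C:8]#[N+:3][N-:10][C:1](C1CCC1)=[C:9](C)[CH3:6]>>C/[CH:8]=[N:3]/[N:10]=[C:1](/C1CCC1)[C:9](C)=[CH2:6]`.

As drawn, from left to right, this step is a [1,6] shift of hydrogen from a methyl group, cis to the dipole on the far carbon of the vinyl group, to the nitrile carbon of an N-vinyl nitrile imine, giving an azine. This shift is one of two rival steps of this nitrile imine, and this calculation does not show it to beat the other, ring closure to a 4H-pyrazole.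

Now the right side of the drawing. C8 holds the former H6 and its methyl group, and N3-C8 is drawn as a double bond where the left side has a triple bond. N3-N10 is drawn single on both sides. The formal charges are gone. Counting along the chain C6, C9, C1, N10, N3, C8 gives six atoms, with H6 moving from one end of that chain to the other. H6-C6 breaks and H6-C8 forms. C6-C9 rises to a double bond, which leaves C6 as a methylene end. C9-C1 drops to a single bond, and C1-N10 rises to a double bond. The cyclobutyl ring and the other methyl group on C9 stay as drawn.

The drawing leaves open the height of the climb and the place of the transition state on the path. What follows is electronic energy at B3LYP-D3(BJ)/def2-SVP in the gas phase, with each barrier counted from the minimum at the reactant end of the path, wherever nothing else is named. The bond orders are of Wiberg's kind, in the IAO basis and the charges are IAO charges. Along the path the bonds change in one stage.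

The atoms to watch are H6, C6 and C8. At 25% of the stretch of the path in which the bonds change, the electronic energy at B3LYP-D3(BJ)/def2-SVP in the gas phase is 13.6 kcal/mol above the minimum at the reactant end of the path, with H6-C8 at 1.75 Å (bond order 0.11), H6-C6 at 1.13 Å (0.82).

Where does the transition state lie? The transition state comes at 50% of the stretch of the path in which the bonds change.

How high is it? The calculation puts the climb at a barrier of 19.5 kcal/mol at B3LYP-D3(BJ)/def2-SVP in the gas phase, in electronic energy, above the minimum at the reactant end of the path. Right beside it stands a barrier of 22.5 kcal/mol at ωB97M-V/def2-TZVP//B3LYP-D3(BJ)/def2-SVP in the gas phase, in electronic energy, above the minimum at the reactant end of the path.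

How far have the two bonds to H6 changed at that saddle point? At the transition state the two forming and breaking bonds stand, on average, at 45% of their change in bond order; under 40% counts as early and over 60% as late, so it is central; the per cent of the stretch measures something else, the place on the way.

Now back to H6-C8 and H6-C6. At 94% of the stretch of the path in which the bonds change, the electronic energy at B3LYP-D3(BJ)/def2-SVP in the gas phase is 4.3 kcal/mol above the minimum at the reactant end of the path, with H6-C8 at 1.10 Å (bond order 0.86), H6-C6 at 1.98 Å (0.05).

The path goes on beyond the point at 94% of that stretch: the energy there is still 27.3 kcal/mol above the minimum at the product end of the path. The whole step carries a -23.0 kcal/mol reaction energy at B3LYP-D3(BJ)/def2-SVP in the gas phase, in electronic energy, between the minima at the two ends of the path.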